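Begin with the groups on the reacting atoms, as the drawing gives them: `[CH2:1]=[N+:4]=[N-:3].CC(C)[C:7]#[C:5]C>>CC(C)[C:7]1=[C:5](C)[CH2:1][N:4]=[N:3]1`. C5 bears a methyl group and C7 an isopropyl group. C1 is a methylene end with two hydrogens, joined to N4, and N3 is the terminal nitrogen. The step drawn here, read from left to right, is a 1,3-dipolar cycloaddition of a diazo compound to an alkyne. Partner A is `[CH2:1]=[N+:4]=[N-:3]`, which bears C1, N3 and N4, and partner B is `C[C:5]#[C:7]C(C)C`, which bears C5 and C7.

Two bonds form, C1-C5 and N3-C7, and a five-membered ring closes through C1, N4, N3, C7 and C5. C1-N4 drops to a single bond, and the triple bond C5-C7 is drawn as a double bond in the product. There the isopropyl group stands on the ring carbon bonded to N3, and the methyl group stands on the ring carbon bonded to C1. Throughout this discussion, by bond order is meant the Wiberg bond order in the IAO basis, by charge the IAO charge, at B3LYP-D3(BJ)/def2-SVP.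

What should a reader of these structures look for? The forecaster reasoned that C1 was the nucleophilic end of the dipole and should lead. The forecaster thought that the terminal nitrogen was the less nucleophilic end. It reasoned that the isopropyl group on C7 would hold N3 back. The forecaster therefore expected the C1-C5 distance at the transition state to be shorter than the N3-C7 distance. It also expected the bond order of C1-C5 to have moved further toward its product value, with that bond ahead. The forecaster argued that bending the linear alkyne would cost energy, and that the partial loss of conjugation in the dipole would cost energy too.

The optimised saddle point has C1-C5 at 2.26 Å and N3-C7 at 2.34 Å at the transition state. The forecast of 2.22 Å for C1-C5 is 0.04 Å shorter than the calculated value and counts as a hit. On the nitrogen side, the forecast of 2.40 Å for N3-C7 is 0.06 Å longer than the calculated value and counts as a hit. For comparison, the product structure has C1-C5 at 1.50 Å at the product end of the path and N3-C7 at 1.44 Å.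

How far has each new bond come? C1-C5 stands at 29% of its change in bond order at the transition state, and N3-C7 stands at 22% of its change in bond order. The structure has a single imaginary frequency of 460i cm-1. C1-C5 makes up 67% of the stretching of the two forming bonds in the imaginary mode, and N3-C7 makes up 33% of the stretching of the two forming bonds in the imaginary mode. The blind forecast that C1-C5 would be further along than N3-C7 at the transition state has the numbers leaning in its favour: they put C1-C5 ahead, though not by enough on every measure for a firm call. The saddle point is early, and along the path the bonds change in one stage.

How high is the climb? Unless the sentence names something else, read every energy as enthalpy at ωB97M-V/def2-TZVP on geometries from B3LYP-D3(BJ)/def2-SVP in the gas phase and every barrier as measured from the separated molecules. The calculation gives a barrier of 20.2 kcal/mol above the separated molecules, in enthalpy at ωB97M-V/def2-TZVP//B3LYP-D3(BJ)/def2-SVP in the gas phase. The blind forecast of 19.0 kcal/mol for the barrier in enthalpy above the separated molecules at ωB97M-V/def2-TZVP//B3LYP-D3(BJ)/def2-SVP in the gas phase lies 1.2 kcal/mol under the calculated value and counts as a hit.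

The cost of bending each partner into shape is the next question. The electronic distortion energy of partner A at B3LYP-D3(BJ)/def2-SVP in the gas phase, 17.6 kcal/mol, is larger than that of partner B, 11.1 kcal/mol. Against these costs stands an electronic interaction energy of -12.6 kcal/mol between the two distorted partners at the transition state at B3LYP-D3(BJ)/def2-SVP in the gas phase.

Where does the step end? It closes with a -52.9 kcal/mol reaction energy between the separate, relaxed molecules of the two sides, in enthalpy at ωB97M-V/def2-TZVP//B3LYP-D3(BJ)/def2-SVP in the gas phase.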